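At the reactant end of the path stand an azide and an alkyne, each with its bonds as drawn: `Fc1ccc([N:3]=[N+:6]=[N-:9])cc1.C[C:4]#[C:5]Br>>C[c:4]1[n:9][n:6][n:3](-c2ccc(F)cc2)[c:5]1Br`. The step drawn here, read from left to right, is a 1,3-dipolar cycloaddition of an azide to an alkyne.

The azide `[N-:9]=[N+:6]=[N:3]c1ccc(F)cc1` is a chain of three nitrogens. N3 is bonded to a benzene ring that carries fluorine in the para position, N6 in the middle has a formal positive charge, and the terminal N9 has a formal negative charge. The alkyne `C[C:4]#[C:5]Br` has a triple bond between C4 and C5; C4 bears the methyl group and C5 bears the bromine. Reading the labels across the arrow shows which atoms meet. N3-C5 forms and joins the aryl-bearing nitrogen to the bromine-bearing carbon. N9-C4 forms and joins the terminal nitrogen to the methyl-bearing carbon. Two new bonds therefore link the two ends of the azide chain to the two alkyne carbons. The product has a ring of five atoms, three nitrogens and two carbons, with the methyl group, the bromine and the fluorinated aryl group all kept as substituents.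

In what follows, the bond orders are of Wiberg's kind, in the IAO basis and the charges are IAO charges. Besides the two new bonds, three bonds already present change in the calculation: N3-N6, N6-N9 and C5-C4 each lose bond order.

Three questions are open. Where on the path does the transition state lie? How high is it? Do N9-C4 and N3-C5 change together or one after the other?

To follow the path, two pairs of atoms need watching, N3 with C5 and N9 with C4, and the energy alongside them. The level is B3LYP-D3(BJ)/def2-SVP in the gas phase and the energies are given in electronic energy, unless something else is named; a barrier is counted from the complex of the two partners. The opening view of these pairs comes from a point near the start of the stretch. 2% into the stretch of the path in which the bonds change, the electronic energy at B3LYP-D3(BJ)/def2-SVP in the gas phase stands at 15.6 kcal/mol above the complex of the two partners; N3-C5 is 2.50 Å long (bond order 0.07), N9-C4 is 2.49 Å long (0.07).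

The next place to look is the top of the profile. The transition state comes at 28% of the stretch of the path in which the bonds change. The same two pairs of atoms are again the thing to inspect at that saddle point. 28% into the stretch of the path in which the bonds change, the electronic energy at B3LYP-D3(BJ)/def2-SVP in the gas phase stands at 21.7 kcal/mol above the complex of the two partners; N3-C5 is 2.26 Å long (bond order 0.24), N9-C4 is 2.17 Å long (0.29). The climb to this structure comes out as a barrier in electronic energy above the complex of the two partners at B3LYP-D3(BJ)/def2-SVP in the gas phase that comes to 21.7 kcal/mol. Beside it stands a barrier in electronic energy above the complex of the two partners at ωB97M-V/def2-TZVP//B3LYP-D3(BJ)/def2-SVP in the gas phase that comes to 25.5 kcal/mol.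

How far have the bond changes come at this structure? Judged by how far the bond changes have come, the transition state is early. And do the two new bonds change together or one after the other? At the transition state, N9-C4 and N3-C5 are about equally far along, and along the path the bonds change in one stage. Where along the stretch does each new bond reach the middle of its change? N9-C4 reaches half of its change at 52% of the stretch of the path in which the bonds change, and N3-C5 reaches half of its change at 58% of that stretch.

The view now moves to the far limit of the stretch, where the two pairs of atoms are looked at once more. 100% into the stretch of the path in which the bonds change, the electronic energy at B3LYP-D3(BJ)/def2-SVP in the gas phase stands at 47.7 kcal/mol below the complex of the two partners; N3-C5 is 1.45 Å long (bond order 1.14), N9-C4 is 1.39 Å long (1.26). The point at 100% of that stretch is not the path's end: its energy stands 17.0 kcal/mol above the minimum at the product end of the path. The whole path has a -64.7 kcal/mol reaction energy in electronic energy between the minima at the two ends of the path at B3LYP-D3(BJ)/def2-SVP in the gas phase.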